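`C[c:9]1[c:8](O)o[c:2](O)[cH:5]1`

Read the drawing by its groups: a hydroxyl group on C2, a hydroxyl group on C8, a methyl group on C9 and one hydrogen on C5, all on a furan ring: `C[c:9]1[c:8](O)o[c:2](O)[cH:5]1>>C[C:9]1=[CH:5][C@@:2]2(O)O[C@:8]21O`. The steps of one class all share one pattern of changing bonds between the same elements; in this step a carbon-carbon bond forms, an aromatic carbon-carbon bond becomes a double bond, two aromatic carbon-carbon bonds become single bonds and two aromatic carbon-oxygen bonds become single bonds; the members are steps that start from one molecule, taken from a public data set and computed anew. In the steps of one class the same bonds change and the same ones share an atom; the members have at most 10 non-hydrogen atoms.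

The reactant is a five-membered ring of four carbons and one oxygen. C2 and C8 are the two carbons joined to that ring oxygen. C9 stands next to C8, and C5 stands between C9 and C2. The drawing puts one double bond between C8 and C9 and another between C2 and C5, with the single bond C9-C5 between them. C2 and C8 are linked through the oxygen on one side and through C5 and C9 on the other. The new bond C8-C2 forms within the ring. C8-C9 drops to a single bond, C2-C5 drops to a single bond, and C9-C5 rises to a double bond. The product has two rings: a four-membered carbon ring of C2, C5, C9 and C8, carrying the double bond, shares the new bond with a three-membered ring closed by the oxygen. C2 and C8 now each bear four single bonds: to each other, to that oxygen, to a hydroxyl group and to one ring carbon, C5 and C9 respectively.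

Barriers from the minimum at the reactant end of the path, in electronic energy, in the gas phase, on geometries optimised at B3LYP-D3(BJ)/def2-SVP. 89.5 kcal/mol at B3LYP-D3(BJ)/def2-SVP, 87.1 kcal/mol at ωB97M-V/def2-TZVP: this step's barrier moves by -2.4 kcal/mol between the two. Over 61 steps of the class, computed alike, that change has a median of -2.3 kcal/mol; its middle eight tenths run from -3.2 kcal/mol to -1.2 kcal/mol: this step lies inside that span. For a next step computed alike expect the barrier at ωB97M-V/def2-TZVP within 1.1 kcal/mol of its barrier at B3LYP-D3(BJ)/def2-SVP plus the class's median: the sum lay that near in eight of ten or more of the steps counted. For this step the sum of 89.5 kcal/mol and the median is 87.2 kcal/mol; the barrier at ωB97M-V/def2-TZVP is 87.1 kcal/mol, 0.1 kcal/mol away, within the allowance; without the median the distance is 2.4 kcal/mol. The 61 steps counted include this step.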